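Two bonds have to be made and none has to be broken in `C/[N:2]=[N+:3](\C)[N-:5]c1c(F)c(F)c(F)c(F)c1F.Cl[C:6]#[CH:7]>>C[N:2]1[N:3](C)[N:5](c2c(F)c(F)c(F)c(F)c2F)[C:6](Cl)=[CH:7]1`: N2-C7 forms between one end of the nitrogen chain and the hydrogen-bearing alkyne carbon, and N5-C6 forms between the other end of that chain and the chlorine-bearing alkyne carbon. The nitrogen compound is an open chain of three atoms. N2 is joined to N3 by a double bond, N3 carries a formal positive charge, and N5, joined to N3 by a single bond, carries a formal negative charge. Methyl groups sit on N2 and on N3, and a pentafluorophenyl ring sits on N5. That ring is joined to N5 through one carbon, and each of its other five carbons carries a fluorine. The second molecule is chloroethyne: C6 and C7 are joined by a triple bond, C6 carries the chlorine and C7 the hydrogen. In the product, the three nitrogens and the two alkyne carbons make up a new ring of five atoms. N2-N3 drops to a single bond, C7-C6 drops to a double bond, and N3 and N5 carry no formal charges. C7 now bears its hydrogen and N2, and C6 bears its chlorine and N5. 47 reactions that we have computed ourselves make up a card (the numbers of one class's reactions, counted together) of this reaction's class: each is, as drawn, a 1,3-dipolar cycloaddition of an azimine to an alkyne; without exception they pair an azimine that bears methyl groups on its middle nitrogen and one end nitrogen and a group on the other, with a terminal alkyne; where a reaction has more than one path, the card counts the one that bonds the substituted carbon of the alkyne to the end nitrogen of the dipole that bears no methyl group; they have 15 to 19 non-hydrogen atoms in all. All energies here are electronic, at ωB97M-V/def2-TZVP//B3LYP-D3(BJ)/def2-SVP in the gas phase, and a barrier is measured from the separated molecules. The card's barriers have a median of 15.1 kcal/mol; eight of ten lie between 11.3 kcal/mol and 17.7 kcal/mol. For a member left out, the estimate by the others' median lies 2.4 kcal/mol from its calculated barrier on the mean; it comes within two kcal/mol for 51% of the members. The estimate for this reaction is 15.0 kcal/mol: the median of the members beside it. For this reaction the calculation gives a barrier of 19.3 kcal/mol. Among the card's barriers this one lies over the upper end of the span that holds eight of ten. By 4.3 kcal/mol the estimate is too low: a miss larger than the card's mean error, 2.4 kcal/mol. At the saddle point, N2-C7: between 1.96 Å and 2.06 Å in eight of ten of the card's reactions, 2.02 Å by the card's estimate, 1.98 Å in the calculation; N5-C6: between 2.24 Å and 2.46 Å in eight of ten of the card's reactions, 2.33 Å by the card's estimate, 2.48 Å in the calculation. Which of the two forming bonds is the longer, the estimate has right: N5-C6.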